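The six-membered ring, the ether link, the benzene ring and the benzimidazole with its primary amide all read the same on both sides of this step, and one drawing serves for start and end. Here it is: `[C@H]1(COc2ccc(cc2)-c2[nH]c3ccc(cc3n2)C(=O)N)CC[CH2:5][N:6]([C:2](=[O:3])[CH3:1])[CH2:4]1`. The moving part is C2-N6, the bond that joins the acetyl carbonyl carbon to the ring nitrogen. No bond forms or breaks: this is a rotation around the carbon-nitrogen bond of a tertiary amide. Look at what each end of that bond carries: C2 holds O3 and the methyl carbon C1, while N6 holds the ring methylene carbons C4 and C5. The source of both energies and geometries is OrbMol v2 (a neural network potential).

A forecaster was given the drawing, the type of step and a note on the start, and no number. The forecaster reasoned that the nitrogen lone pair, delocalised into the carbonyl, gave C2-N6 partial double-bond character, and that turning the acetyl group out of that overlap supplied almost all of the barrier. The two end states, in this view, differed only in which ring methylene, C4 or C5, faced O3 and which faced C1; with the ring substituent remote and probably equatorial, they seemed almost equal in energy, and the long tail seemed to take hardly any part. With nothing around the molecule in the gas phase to support the polar amide, the forecaster placed the barrier lower than in polar media, and methyl crowding against the ring methylenes in the planar form appeared to trim it further. At the saddle point the forecaster pictured N6 going pyramidal, its lone pair pointing away from O3 to avoid repulsion with the oxygen. C2-N6 was expected to stretch from an amide length toward an ordinary carbon-nitrogen single bond, and the forecaster then committed to a barrier typical of dialkyl acetamides.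

Now turn to what the calculation found. OrbMol v2 aims to copy ωB97M-V in def2-TZVPD. What happens to the two ring methylenes as the acetyl group turns? C5 and C4 trade places: C5 is on the side of O3 at the outset, C4 at the finish. At the outset the dihedral angle O3-C2-N6-C5 is about 5°, at the top 63°, at the finish about 180°. The torsion O3-C2-N6-C4 is about 180° at the outset, -61° at the top and about 0° at the finish. And how does the moving bond respond? C2-N6 is 1.36 Å at the outset, 1.44 Å at the top and 1.36 Å at the finish. On the axis at the saddle point the forecaster said 1.45 Å, which is 0.01 Å too long. What becomes of the geometry at N6? At the top the total of the bond angles around N6 comes to about 330°; it is 360° at the outset and 360° at the finish. At the top C5 and C4 straddle the carbonyl plane and lean toward O3. Just one of the two paths over the top was computed. Does the carbonyl group respond too? C2-O3 comes to 1.20 Å at the top, against 1.22 Å at the outset and 1.22 Å at the finish. What about the bond to the methyl carbon? At the outset C2-C1 is 1.51 Å, at the top 1.50 Å, at the finish 1.51 Å. Now for the cost: how far up does the path go? Barriers count from the first minimum, in gas-phase electronic energy. The step demands a climb of 16.8 kcal/mol to the saddle point. The path was traced from a single starting conformer. For the barrier the forecast stood at 15.5 kcal/mol, 1.3 kcal/mol too low. How do the two ends of the path compare? End minus start comes to 0.7 kcal/mol, and the two count as level.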